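The forecaster thought of a formyl group moving from one nitrogen to another. I look at the drawing. Partner A is `[CH2:7]=[NH:3]`, which bears N3 and C7, and partner B is `C/C(O)=[N:8]\[CH:6]=O`, which bears C6 and N8. C7 and N3 share a double bond. In partner B, C6 carries the formyl oxygen and is bonded to N8. N8 is double-bonded to the carbon bearing the methyl and hydroxy groups. C7-N8 forms. N3-C6 forms. C6-N8 breaks. C7-N3 drops to a single bond. The reacting atoms form a ring of four atoms at the transition state.

The forecaster pictured an acyl substitution folded into a ring. It reasoned that the lone pair on N3 would attack C6. The forecaster argued that N8 would be a good leaving group on the mistaken premise that its lone pair would be conjugated with the carbon bearing the hydroxy group; that lone pair is in fact orthogonal to the π bond between those two atoms. It thought a four-center transfer would be costly and the nitrogen lone pairs would ease it. The forecaster guessed a barrier from that balance. It reasoned that carbonyl addition by an imine would be the easiest part. It expected tetrahedral character to build at C6 and the N3-C6 bond to be well advanced. It expected C6-N8 to be clearly stretched against that supposedly good leaving group. The forecaster judged the transition state central because bond formation and cleavage would both be partly developed.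

Now I turn to the calculation. Before any energy, one convention: the level is ωB97M-V/def2-TZVP//B3LYP-D3(BJ)/def2-SVP in the gas phase and the energies are given in electronic energy, unless something else is named; a barrier is counted from the separated molecules. How high is the climb? On the geometries optimised at B3LYP-D3(BJ)/def2-SVP, the saddle point's and those of the minima on both sides, the barrier in electronic energy above the separated molecules in the gas phase comes to 37.4 kcal/mol at B3LYP-D3(BJ)/def2-SVP, 41.5 kcal/mol at M06-2X/def2-TZVP and 42.3 kcal/mol at ωB97M-V/def2-TZVP. The blind forecast of 34.0 kcal/mol for the barrier in electronic energy above the separated molecules at ωB97M-V/def2-TZVP//B3LYP-D3(BJ)/def2-SVP in the gas phase was 8.3 kcal/mol too low.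

I now stand at the saddle point. It has a single imaginary frequency of 358i cm-1. I start with the bond to the formyl carbon. The optimised structure has N3-C6 measuring 2.24 Å at the transition state. The forecast of 1.60 Å for N3-C6 was 0.64 Å too short.

The bond that breaks comes next. The path opens with C6-N8 measuring 1.37 Å at the reactant end of the path and reaches C6-N8 measuring 1.47 Å at the transition state. The forecast of 1.85 Å for C6-N8 was 0.38 Å too long.

What does each partner pay to reach this geometry? The electronic distortion energy of partner B at B3LYP-D3(BJ)/def2-SVP in the gas phase, 15.1 kcal/mol, is smaller than that of partner A, 21.5 kcal/mol. Then comes an electronic interaction energy of 0.7 kcal/mol between the two distorted partners at the transition state at B3LYP-D3(BJ)/def2-SVP in the gas phase. The frontier orbitals are my next stop. The gap from the HOMO of partner A to the LUMO of partner B at B3LYP-D3(BJ)/def2-SVP, 6.1 eV, is smaller than the gap from the HOMO of partner B to the LUMO of partner A at B3LYP-D3(BJ)/def2-SVP, 6.6 eV.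

Now I want bonding and charge, with one convention for both: bond orders are Wiberg bond orders in the IAO basis and charges are IAO charges, at B3LYP-D3(BJ)/def2-SVP. The bond order of C7-N8 at the transition state, 0.72, is larger than that of N3-C6, 0.25. The saddle point also has C6-N8 with a bond order of 0.93 at the transition state and C7-N3 with a bond order of 1.24. Where has the charge gone? Partner A has taken up 0.19 e of charge at the transition state. Partner B has given up 0.19 e of charge at the transition state. N3 shows -0.42 e on N3 at the reactant end of the path and -0.61 e on N3 at the transition state.

How far has each bond come? C7-N8 has covered 71% of the way to its product bond order. N3-C6 has covered 20% of the way to its product bond order. C6-N8 has covered 22% of the way to its product bond order. The three forming and breaking bonds have made 38% of their change in bond order on average. The blind forecast that the transition state would be central does not hold: this is an early transition state.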